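`O=[N+]([O-])c1cccc([N:5]=[N+:9]=[N-:7])c1.NC(=O)[CH:4]=[CH2:1]`

What has to be made and what has to be broken here, and between which atoms: N5 and C4, N7 and C1, N5 and N9, C4 and C1? Read it off the reaction as drawn: `O=[N+]([O-])c1cccc([N:5]=[N+:9]=[N-:7])c1.NC(=O)[CH:4]=[CH2:1]>>NC(=O)[C@@H:4]1[N:5](c2cccc([N+](=O)[O-])c2)[N:9]=[N:7][CH2:1]1`. As drawn, from left to right, this step is a 1,3-dipolar cycloaddition of an azide to an alkene.

Take the left side. What is the azide? It is `[N-:7]=[N+:9]=[N:5]c1cccc([N+](=O)[O-])c1`: a benzene ring with a nitro group on it and, meta to that group, a chain of three nitrogens. N5 is the nitrogen attached to the ring, N9 stands in the middle with a formal positive charge, and N7 stands at the end with a formal negative charge. And the alkene? It is acrylamide, `[CH2:1]=[CH:4]C(N)=O`: C4 and C1 share a double bond, C4 carries the amide group, whose nitrogen has two hydrogens, and C1 is a methylene end.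

Now the right side, `NC(=O)[C@H:4]1[CH2:1][N:7]=[N:9][N:5]1c1cccc([N+](=O)[O-])c1`. You have one molecule there, with a new ring of five atoms. Which bonds are new? N5-C4 forms, and N7-C1 forms. Which bonds are gone? As drawn, no connection between two atoms is lost; C4-C1 drops to a single bond, and N5-N9 drops to a single bond. What has become of the formal charges on N9 and N7? The product is drawn without them, with a double bond joining N9 and N7. And what sits at the reacting atoms on this side? The aryl group on N5 and the amide group on C4 stand on neighbouring ring atoms, C4 is a stereocentre with one configuration drawn, and C1 carries two hydrogens.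

Electronic energies in the gas phase are used throughout; one set of geometries, optimised at B3LYP-D3(BJ)/def2-SVP, serves both levels; reaction energies are differences between the separate, relaxed molecules of the two sides. The reaction energy of this step is -28.6 kcal/mol at M06-2X/def2-TZVP, -31.5 kcal/mol at ωB97M-V/def2-TZVP, a shift of -2.9 kcal/mol. Over 636 counted steps of this class, shifts run from -4.0 kcal/mol to -2.8 kcal/mol in eight cases of ten, with a median of -3.4 kcal/mol; this step, one of those counted, lies inside that span. For a further step of this class, take 3.4 kcal/mol off its reaction energy at M06-2X/def2-TZVP to estimate the one at ωB97M-V/def2-TZVP, with a margin of 0.6 kcal/mol, that span's farthest reach from its median; that margin is on the change of level alone. On this step: -28.6 kcal/mol less 3.4 kcal/mol gives -32.0 kcal/mol; at ωB97M-V/def2-TZVP the calculation gives -31.5 kcal/mol; the difference, 0.5 kcal/mol, is inside the margin.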